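Bonds to track in `C([C@@H](O)CN([C:5]([O:2][C:8](C)(C)[CH3:4])=[O:9])c1nc2c(s1)cc(cc2)Cl)Oc1cc2oc(cc(C)c2cc1)=O>>[OH:9][C:5](=[O:2])N(C[C@H](O)COc1cc2oc(cc(C)c2cc1)=O)c1nc2c(cc(cc2)Cl)s1.C[C:8](C)=[CH2:4]`: O9-H4 forms, O2-C8 breaks, C4-H4 breaks. Also as drawn: C5-O9 falls to a single bond, C5-O2 rises to a double bond, and C8-C4 rises to a double bond. The reaction is a loss of isobutene from a tert-butyl carbamate.

Now what surrounds those atoms. H4 sits on C4, a methyl carbon of the tert-butyl group. C4 is bonded to C8, which carries two further methyl groups and O2. O2 links C8 to the carbonyl carbon C5, and C5 carries O9 as its carbonyl oxygen. The third substituent on C5 is a nitrogen, which bears the chlorinated benzothiazole ring and a side chain with a hydroxyl group. In the product, the former H4 is on O9 and C5 keeps its nitrogen, while C8 and C4 have left as isobutene.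

Open questions for the saddle point: how far apart are O2 and C8? Is H4 nearer to C4 or to O9? How different are the two carbon-oxygen bonds at C5?

Lengths come first. The reactant has O2-C8 at 1.48 Å in the path's first minimum and C4-H4 at 1.09 Å at the reactant end. The saddle point shows lengths of 1.49 Å for O9-H4 and 2.35 Å for O2-C8 and 1.22 Å for C4-H4. On the product side the calculation yields O9-H4 measuring 0.98 Å at the product end of the path.

Note for later: GFN2-xTB gave the Wiberg bond orders. For the two bonds that break, the computation yields an O2-C8 bond order of 0.11 at the saddle point and a C4-H4 bond order of 0.57. The bond that forms comes with an O9-H4 bond order of 0.22. Around C5 the saddle point has a C5-O9 bond order of 1.39 and a C5-O2 bond order of 1.47. Over at the isobutene carbons there is a C8-C4 bond order of 1.37.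

That covers the geometry, so on to the energies. How high is the saddle point, and where does the step finish?

The source of energies and geometries is the neural network potential OrbMol v2. The potential was built to copy ωB97M-V with def2-TZVPD. A small network taught on similar steps at the potential's target DFT level corrected each electronic energy. For the numbers below, barriers start from the minimum on the reactant side, in gas-phase free energy (1 atm, 298 K, low modes after Grimme). This step has a barrier of 30.4 kcal/mol. On the product side stands a 6.8 kcal/mol reaction energy from start to end of the path, with the products together as one complex. The path was followed from a single initial conformer. The thermal terms were taken from the potential without the correction.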